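Take the 2-furyl case as the drawn example: `O=c1o[cH:7][cH:6][cH:9][c:1]1F.c1coc([C:5]#[CH:4])c1>>O=C1O[C@H:7]2[CH:6]=[CH:9][C@:1]1(F)[CH:4]=[C:5]2c1ccco1`. The fluorinated ring `O=c1o[cH:7][cH:6][cH:9][c:1]1F` has fluorine on C1, and C1 is also bonded to the carbonyl carbon of the ring and to C9. At the other end of the chain of ring carbons stands C7, which carries hydrogen and is bonded to the ring oxygen and to C6. The alkyne `[CH:4]#[C:5]c1ccco1` has a triple bond between C4 and C5. C4 bears hydrogen, and C5 bears the 2-furyl group.

Which bonds change? Two bonds form, C1-C4 and C7-C5. In the product, C1 and C7 are linked through C9 and C6, through C4 and C5, and through the carbonyl carbon and the ring oxygen. C9-C6 rises to a double bond. C1-C9 drops to a single bond, and C6-C7 drops to a single bond. C4-C5, triple in the alkyne, is double in the product. The drawn change is the same for each member of the series.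

What differs from member to member? The fluorinated ring stays the same in all four, and the group on C5 varies. Beside the alkyne already drawn stand `[CH:4]#[C:5]C1CC1` with the cyclopropyl group, `[CH:4]#[C:5][Si](C)(C)C` with the trimethylsilyl group and `[CH:4]#[C:5]c1ccccn1` with the 2-pyridyl group. The group therefore sits directly on a reacting atom. C7 is the ring carbon next to the ring oxygen, so the group ends up beside the carbon that holds that oxygen. C4 keeps its hydrogen in every product.

The groups can be sorted by the atom bonded to C5. In the 2-furyl and 2-pyridyl members, C5 is bonded to a ring carbon that has a heteroatom as its neighbour, oxygen in one and nitrogen in the other. In the cyclopropyl member, C5 is bonded to a ring carbon with carbon and hydrogen around it. In the trimethylsilyl member, C5 is bonded to silicon, which carries three methyl groups. The 2-furyl ring has five atoms, the 2-pyridyl ring six and the cyclopropyl ring three.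

What should each group do to the barrier? The forecaster reasoned that the fluorinated ring would take electrons from the alkyne. It thought that the group on C5 would decide the barrier through what it does to the electron richness of the triple bond. The forecaster expected that a group able to hold positive charge at C5 through conjugation would help most. The 2-furyl group should give the lowest barrier, because the forecaster judged it the strongest donor of the set and conjugated with the alkyne. The 2-pyridyl group should come second. The forecaster reasoned that its ring nitrogen would weaken the donation, and it thought that extended delocalization would still help. The cyclopropyl group should come third, because the forecaster thought that its bent bonds would conjugate less well than a flat ring. The trimethylsilyl group should have the highest barrier. The forecaster reasoned that silicon on C5 would be poor at supporting positive charge, and it thought that the size of the group would cost energy as the two molecules came together.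

How high are the barriers? The level is ωB97M-V/def2-TZVP//B3LYP-D3(BJ)/def2-SVP in the gas phase and the energies are given in electronic energy, unless something else is named; a barrier is counted from the separated molecules. The blind forecast that the barriers would rise in the order the 2-furyl member, the 2-pyridyl member, the cyclopropyl member and the trimethylsilyl member does not hold: in rising order of the barrier in electronic energy above the separated molecules at ωB97M-V/def2-TZVP//B3LYP-D3(BJ)/def2-SVP in the gas phase: the 2-pyridyl member, 18.3 kcal/mol; the trimethylsilyl member, 19.5 kcal/mol, and the 2-furyl member, 19.6 kcal/mol, about the same; the cyclopropyl member, 21.3 kcal/mol. Across the series the calculation finds a range of 3.0 kcal/mol between the lowest and the highest value of the barrier in electronic energy above the separated molecules at ωB97M-V/def2-TZVP//B3LYP-D3(BJ)/def2-SVP in the gas phase in the series.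

Bond orders are Wiberg bond orders in the IAO basis, at B3LYP-D3(BJ)/def2-SVP. How far have the two new bonds come at the transition state? The transition state is early in all four members. Take the alkyne with the oxygen ring: C1-C4 stands at 33% of its change in bond order at the transition state of the 2-furyl member, and C7-C5 stands at 32% of its change in bond order. At the transition state of the 2-furyl member, C1-C4 and C7-C5 are about equally far along. With the nitrogen ring on C5, C1-C4 stands at 30% of its change in bond order at the transition state of the 2-pyridyl member, and C7-C5 stands at 34% of its change in bond order. At the transition state of the 2-pyridyl member, C7-C5 and C1-C4 are about equally far along. Two members remain, the cyclopropyl member and the trimethylsilyl member. On average the two forming bonds stand at 34% of their change in bond order at the transition state of the cyclopropyl member, and on average the two forming bonds stand at 35% of their change in bond order at the transition state of the trimethylsilyl member.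

How evenly do the two bonds change in each member? The calculation assigns a synchronicity of 0.98 at the transition state of the 2-furyl member and a synchronicity of 0.98 at the transition state of the cyclopropyl member. Beside these stand a synchronicity of 0.98 at the transition state of the trimethylsilyl member and a synchronicity of 0.95 at the transition state of the 2-pyridyl member.

Now the reaction energies. In rising order of the reaction energy in electronic energy between the separate, relaxed molecules of the two sides at ωB97M-V/def2-TZVP//B3LYP-D3(BJ)/def2-SVP in the gas phase: the 2-pyridyl member, -44.4 kcal/mol; the 2-furyl member, -43.2 kcal/mol; the cyclopropyl member, -40.7 kcal/mol; the trimethylsilyl member, -34.5 kcal/mol. Does the reaction energy go along with the barrier here? Among the four members, in four of the five pairs that differ in both, the lower barrier in electronic energy above the separated molecules at ωB97M-V/def2-TZVP//B3LYP-D3(BJ)/def2-SVP in the gas phase goes with the lower reaction energy between the separate, relaxed molecules of the two sides, in the other one with the higher.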